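Let me read what is drawn. The step is `c1csc([C:9]#[N+:1][O-:3])c1.O=[N+]([O-])[CH:6]=[CH2:5]>>O=[N+]([O-])[C@H:6]1[C:9](c2cccs2)=[N:1][O:3][CH2:5]1`. On the left I have `[O-:3][N+:1]#[C:9]c1cccs1`. A thiophene ring sits on C9, C9 is triple-bonded to N1, and N1 carries O3. O3 bears the formal negative charge, and N1 bears the formal positive one. Also on the left I have `[CH2:5]=[CH:6][N+](=O)[O-]`. A nitro group sits on C6, and C6 is double-bonded to C5, a methylene end with no substituent of its own. On the right I have `O=[N+]([O-])[C@@H]1CON=C1c1cccs1`. As drawn, from left to right, this step is a 1,3-dipolar cycloaddition of a nitrile oxide to an alkene.

Now the bonds. Two bonds form: C9-C6 and O3-C5. C6-C5 drops to a single bond. C9-N1 is triple on the left and double on the right. The drawn product holds a ring of five atoms: C9, N1, O3, C5 and C6. The thiophene ring stays on C9. The nitro group stays on C6, so the two groups stand on neighbouring ring carbons. Neither group changes in the drawing. C5 ends up bonded to O3 and to C6.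

I fix the terms for the path now. Unless something else is named, an energy here is an electronic energy at B3LYP-D3(BJ)/def2-SVP in the gas phase and a barrier is counted from the complex of the two partners. The charges are IAO charges and the bond orders are of Wiberg's kind, in the IAO basis.

I take the path from the reactant end. I look at the pairs C9 and C6, O3 and C5. At 5% of the stretch of the path in which the bonds change, the electronic energy at B3LYP-D3(BJ)/def2-SVP in the gas phase is 6.8 kcal/mol above the complex of the two partners, with C9-C6 at 2.67 Å (bond order 0.04), O3-C5 at 2.43 Å (0.09).

Where does the transition state lie? The transition state lies at 42% of the stretch of the path in which the bonds change.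

How high is the barrier there? The calculation gives a 13.9 kcal/mol barrier at B3LYP-D3(BJ)/def2-SVP in the gas phase, in electronic energy, above the complex of the two partners. Beside it stands a 15.1 kcal/mol barrier at ωB97M-V/def2-TZVP//B3LYP-D3(BJ)/def2-SVP in the gas phase, in electronic energy, above the complex of the two partners.

How far have the bond changes come at that point? Judged by how far the bond changes have come at the transition state, 31% on average (under 40% early, over 60% late), the transition state is early; the per cent of the stretch says where it lies on the way, which is another measure.

The path runs in one stage.

I go on with the same pairs, C9 with C6 and O3 with C5. At 75% of the stretch of the path in which the bonds change, the electronic energy at B3LYP-D3(BJ)/def2-SVP in the gas phase is 1.5 kcal/mol below the complex of the two partners, with C9-C6 at 1.87 Å (bond order 0.70), O3-C5 at 1.75 Å (0.72).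

At 75% of that stretch the path is not yet at its end: the energy there lies 31.9 kcal/mol above the minimum at the product end of the path. The step comes out with a reaction energy of -33.4 kcal/mol at B3LYP-D3(BJ)/def2-SVP in the gas phase, in electronic energy, between the minima at the two ends of the path. On the same geometries the more reliable ωB97M-V/def2-TZVP gives this step a reaction energy of -42.0 kcal/mol.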